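`C=CC[N+:3](=[CH2:4])[O-:9].C/[CH:5]=[CH:8]/CO>>C=CC[N:3]1[CH2:4][C@H:5](C)[C@@H:8](CO)[O:9]1`

`C=CC[N+:3](=[CH2:4])[O-:9].C/[CH:5]=[CH:8]/C>>C=CC[N:3]1[CH2:4][C@@H:5](C)[C@H:8](C)[O:9]1`

Taken from left to right as drawn, the one reaction is a 1,3-dipolar cycloaddition of a nitrone to an alkene and so is the other.

The nitrone on the left-hand side is the same molecule in the hydroxymethyl member and the methyl member: N3 carries a positive charge, an allyl group, a double bond to the methylene carbon C4 and a single bond to O9, which carries the negative charge. Its partner on the left-hand side is an open-chain alkene with the double bond C5-C8, and C5 bears a methyl group in both members. The right-hand side of each reaction is one neutral molecule with a ring of five atoms, made up of N3, C4, C5, C8 and O9. It has two bonds that the left-hand side lacks: C4-C5 forms, and O9-C8 forms. C4-N3 drops to a single bond, and C5-C8 drops to a single bond. The charges on N3 and O9 are gone. The one group that is changed stands on C8: a hydroxymethyl group in the hydroxymethyl member, a methyl group in the methyl member. On the left-hand side that group sits on an alkene carbon, and on the right-hand side on the ring carbon bonded to O9 and C5. On each side it sits directly on an atom whose bonds change.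

One definition serves both members: right-hand side less left-hand side, taken between the separate, relaxed molecules of the two sides; a difference of 1.0 kcal/mol or less is too close to call; above that, the lower reaction energy is the more negative or less positive one; neither kind of energy has structures of its own: structures and harmonic frequencies are those of B3LYP-D3(BJ)/def2-SVP; the level B3LYP-D3(BJ)/def2-SVP and the gas phase are common to the four reaction energies; each free energy is that of ideal gases at 1 atm and 298.15 K; where two molecules become one, the free motion of two is traded for vibration in one, and the entropy so lost puts the reaction energy in free energy above the electronic one.

Taken in electronic energy, the reaction energy is -37.2 kcal/mol in the hydroxymethyl member's case and -31.8 kcal/mol in the methyl member's; the hydroxymethyl member's reaction energy is the lower of the two, by 5.4 kcal/mol.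

For the reaction energy in free energy the calculation returns -18.4 kcal/mol for the hydroxymethyl member and -14.7 kcal/mol for the methyl member; the two differ by 3.7 kcal/mol, with the hydroxymethyl member the lower.

On paper, the methyl member's reaction forwards and the hydroxymethyl member's backwards add up to an exchange, whose energy is the methyl member's reaction energy less the hydroxymethyl member's.

The hydroxymethyl member's reaction energy shifts by +18.8 kcal/mol between electronic energy and free energy; the methyl member's shifts by +17.1 kcal/mol; that takes the difference from +5.4 kcal/mol to +3.7 kcal/mol: a change of 1.7 kcal/mol.

Within the class (286 counted pairs from 353 reactions), one reaction energy shifts by 17.5 kcal/mol and a pair's difference by 0.5 kcal/mol (median sizes); in eight pairs out of ten the difference changes by 1.0 kcal/mol at most; a lower member can be named in electronic energy in 195 pairs: in free energy the same member is lower in 174, the other in none, and the call is too close in 21; this pair was itself counted.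

For one more pair from the class, the difference in free energy can be put equal to the one in electronic energy, a rule that is off by 1.0 kcal/mol or less eight times out of ten; in 174 of the 195 ranked pairs the lower member stays the same; one reaction energy alone shifts by 17.5 kcal/mol in the median, at least double the 0.5 kcal/mol of a difference; what is measured is the change of the kind of energy, not the error of the harmonic treatment.

The rule, applied to this pair, misses by 1.7 kcal/mol, outside the 1.0 kcal/mol allowed; the ranking is the same both times: the hydroxymethyl member lies lower in electronic energy and in free energy.

How often such an estimate holds was counted on some computed cases of the class; for further cases it may hold less often.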